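`CC(C)[C:5]1=[CH:3][C:8](=O)[C@H:7]1F`

Which bonds between C3, C5, C7 and C8 have to be made and broken in `CC(C)[C:5]1=[CH:3][C:8](=O)[C@H:7]1F>>CC(C)/[C:5]([CH:3]=[C:8]=O)=[CH:7]\F`, and how high is the barrier of this step?

The step drawn here, read from left to right, is an electrocyclic ring opening of a cyclobutenone to a vinylketene.

The one bond to break is C8-C7, a single bond of the ring. No pair of atoms becomes newly bonded: the other three changes are changes of order in bonds already drawn. The reactant is a four-membered ring of carbon atoms, running C5, C3, C8, C7 and back to C5. C5 and C3 share the ring double bond. C5 carries the isopropyl group and C3 carries one hydrogen. C8 is the carbonyl carbon, with its oxygen attached by a double bond. C7 is a stereocentre that carries one hydrogen and one fluorine, and it is bonded to both C8 and C5. The fluorine therefore stands on the carbon at one end of the bond that breaks, and the isopropyl group stands on the ring carbon next to that carbon.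

C8-C7 breaks, and the ring opens to a chain of C8, C3, C5 and C7. C8-C3 rises to a double bond. C5-C7 rises to a double bond. C3-C5 drops to a single bond. New in the product are the ketene unit, in which C8 bears double bonds to both C3 and oxygen, and an alkene end at C7, which bears its hydrogen and fluorine and has ceased to be a stereocentre; the C5-C7 double bond is drawn with a defined geometry.

Both barriers count from the reactant at its lowest located minimum, at B3LYP-D3(BJ)/def2-SVP in the gas phase, with geometries and harmonic frequencies of that level; in this class one molecule passes through the saddle point. Vibrations keep half a quantum each even at absolute zero: the zero-point energy; its change on the way to the saddle point goes into the barrier. The barrier goes from 22.6 kcal/mol in electronic energy to 21.0 kcal/mol with zero-point energy: by -1.6 kcal/mol. 606 reactions of the class are counted: their median correction is -1.7 kcal/mol, and four of five run from -1.9 kcal/mol to -1.5 kcal/mol. Among these reactions a correction of -1.7 kcal/mol brought the electronic barrier to the one with zero-point energy, within a margin of 0.2 kcal/mol, in at least four cases in five. For this reaction the median correction gives 20.9 kcal/mol, the computed barrier 21.0 kcal/mol: a gap of 0.1 kcal/mol, inside the margin.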